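Which bonds have to be made and broken to get from the left side to the right side of `[CH3:1][OH:3].C/[N:9]=[CH:5]/c1ccncc1>>[CH2:1]=[O:3].C[NH:9][CH2:5]c1ccncc1`?

The step drawn here, read from left to right, is an uncatalysed transfer of two hydrogens from an alcohol to an imine.

Two bonds break, H1-C1 and O3-H3, and two form, H1-C5 and H3-N9. H1 passes from C1 to C5, and H3 passes from O3 to N9. The alcohol is methanol: C1 bears H1 and two further hydrogens, and O3 bears H3. The imine carries a methyl group on N9, while C5 bears one hydrogen and a pyridine ring, joined through the ring carbon opposite the ring nitrogen. Its double bond is drawn with the methyl group and the ring on opposite sides. On the alcohol side, C1-O3 rises to a double bond. The product there is formaldehyde, with two hydrogens on C1. On the imine side, C5-N9 drops to a single bond. In the amine product, C5 is a methylene group between the ring and N9, and N9 bears the former H3, the methyl group and C5.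

Every barrier is taken from the separated molecules; one level serves throughout, B3LYP-D3(BJ)/def2-SVP, and the energies are electronic; the structures are the gas-phase ones throughout, and a solvent model is laid on them in single-point calculations. The barrier of this step is 21.0 kcal/mol in the gas phase, 21.8 kcal/mol in a conductor-like polarizable continuum model of acetonitrile; that makes a shift of +0.8 kcal/mol. Looking at all 167 counted steps of this class, the shift of the barrier has +1.3 kcal/mol as its median and +0.6 kcal/mol to +1.9 kcal/mol as the span of eight in ten; this step is one of the counted; it lies within that span. As for a further step of this class, add 1.3 kcal/mol to its barrier in the gas phase to estimate the one in the conductor-like model of acetonitrile, the margin being 0.7 kcal/mol (so far does the span reach from its median); that margin is on the change of medium alone; with 0.7 kcal/mol of margin on 1.3 kcal/mol, eight cases of ten share the sign of the shift, while its size runs from +0.6 kcal/mol to +1.9 kcal/mol. On the present step 21.0 kcal/mol plus 1.3 kcal/mol comes out at 22.3 kcal/mol; computed in the conductor-like model of acetonitrile, the barrier is 21.8 kcal/mol, and that leaves 0.5 kcal/mol, inside the margin; without the 1.3 kcal/mol of the rule the gap is 0.8 kcal/mol. With the geometries unchanged, a better level, ωB97M-V/def2-TZVP, gives this step a gas-phase barrier of 31.5 kcal/mol.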